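The starting molecule is `FC(F)(F)c1cccc(/[CH:4]=[CH:2]/[CH2:5][O:7][CH:8]=[CH2:1])c1`. C4 carries a benzene ring, and that ring bears a trifluoromethyl group in the meta position. C4 is doubly bonded to C2, C2 is joined to the methylene carbon C5, and C5 is joined to the oxygen O7. O7 sits on C8, which is doubly bonded to the terminal methylene carbon C1. The chain C1, C8, O7, C5, C2, C4 thus holds six atoms, with the oxygen in its interior and the benzene ring on one of its ends. The trifluoromethyl group stands on the benzene ring, outside this chain.

What must change in this chain? The reaction as drawn is `FC(F)(F)c1cccc(/[CH:4]=[CH:2]/[CH2:5][O:7][CH:8]=[CH2:1])c1>>FC(F)(F)c1cccc([C@H:4]([CH2:1][CH:8]=[O:7])[CH:2]=[CH2:5])c1`. Reading the two sides against each other, C1-C4 forms and O7-C5 breaks. C8-O7 rises to a double bond and C1-C8 drops to a single bond. C5-C2 rises to a double bond and C2-C4 drops to a single bond. C8 ends up as an aldehyde carbon, and C4 ends up as a stereocentre that carries the benzene ring, a hydrogen, C1 and a vinyl group made of C2 and C5.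

Where, then, is the fork? It lies in the shape of the saddle point, with the same bonds changing on both sides. The chair path leads to `[CH2:5]=[CH:2][C@H:4]([CH2:1][CH:8]=[O:7])c1cccc(C(F)(F)F)c1` and the boat path to `[CH2:5]=[CH:2][C@@H:4]([CH2:1][CH:8]=[O:7])c1cccc(C(F)(F)F)c1`. These two drawings have the same connections and are mirror images, but the handedness drawn at C4 is arbitrary, since each path gives both enantiomers. At the saddle point the reacting atoms form a ring of six atoms, lying roughly as in the chair form of cyclohexane on one path and roughly as in its boat form on the other.

Three questions are open: how far the breaking bond has come at each saddle point, how high each barrier stands, and what sets the two saddle points apart. For the bonds and atoms of the ring, bond orders are Wiberg bond orders in the IAO basis and charges are IAO charges, at B3LYP-D3(BJ)/def2-SVP.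

How far has O7-C5 come on each path? The computed chair structure answers for its own path: O7-C5 has covered 60% of the way to its product bond order at the chair transition state. The computed boat structure has its own value: O7-C5 has covered 65% of the way to its product bond order at the boat transition state.

How high are the two barriers, counted from the common reactant? The setting, unless another is named: electronic energy, ωB97M-V/def2-TZVP//B3LYP-D3(BJ)/def2-SVP, the gas phase, with a barrier measured from the reactant at its lowest located minimum. In the calculation, from the chair path to the boat path the barrier in electronic energy above the reactant at its lowest located minimum at ωB97M-V/def2-TZVP//B3LYP-D3(BJ)/def2-SVP in the gas phase goes up by 4.4 kcal/mol, from 33.8 kcal/mol to 38.2 kcal/mol.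

Which path does that gap point to? The chair path is favoured over the boat path, of the paths computed.

Does the gap carry over to the products? For the two ends of the paths, the reaction energy in electronic energy between the reactant and the product, each at its lowest located minimum at ωB97M-V/def2-TZVP//B3LYP-D3(BJ)/def2-SVP in the gas phase on the chair path, -14.6 kcal/mol, and that on the boat path, -14.6 kcal/mol, are about the same.

Where on each path does the saddle point stand? The transition state is central in both paths.

Which of the two drawn bond changes has come further at each saddle point? On the chair side, O7-C5 is further along than C1-C4 at the chair transition state. On the boat side, at the boat transition state, C1-C4 is less advanced than O7-C5.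

What of the forming bond and the other atoms of the ring? The two paths are about the same in the share of its change in bond order that C1-C4 has made, the charge on O7, the charge on C5 and the charge on C4, all at the transition state.

And the carbon that receives the new bond? The calculation sets beside each other C1 with a charge of -0.31 e at the chair transition state and C1 with a charge of -0.33 e at the boat transition state.

What do the barriers look like with the method that supplied the geometries? The calculation has this second pair as well: the barrier in electronic energy above the reactant at its lowest located minimum at B3LYP-D3(BJ)/def2-SVP in the gas phase on the boat path, 31.9 kcal/mol, is higher than that on the chair path, 28.7 kcal/mol.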